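Student: What does this step cost in two kinds of calculation, and what do I allow for on a next step of its kind?

Tutor: Start with the drawing, `CN(N)/N=[CH:3]/[OH:8]>>CN(N)N=[C:3]=[O:8].[H][H]`. In the reactant, C3 bears a hydrogen, H3, and a hydroxyl group made of O8 and H8, and it is double-bonded to a nitrogen. This step is classed by the bonds that change in it: a hydrogen-hydrogen bond forms, a carbon-hydrogen bond breaks, a hydrogen-oxygen bond breaks and a carbon-oxygen single bond becomes a double bond; the other members are steps that start from one molecule, taken from two public data sets and computed anew, that share this pattern. The class takes in which changing bonds share an atom and leaves out all else in a structure; in size the members go up to 9 non-hydrogen atoms.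

The reactant is one neutral molecule with no ring as drawn, and it gives two molecules. The nitrogen on C3 is bonded to a second nitrogen, which carries a methyl group and an amino group. The two hydrogens that react, H3 and H8, stand on neighbouring atoms, C3 and O8. C3-H3 breaks and O8-H8 breaks. H8-H3 forms, and this new bond makes the dihydrogen molecule, the second product. C3-O8 rises to a double bond. At the saddle point the reacting atoms C3, H3, H8 and O8 form a ring of four atoms. In the other product, C3 bears two double bonds, one to the nitrogen and one to O8, and O8 is a terminal oxygen.

Barriers from the minimum at the reactant end of the path, in electronic energy, in the gas phase, on geometries optimised at B3LYP-D3(BJ)/def2-SVP. From B3LYP-D3(BJ)/def2-SVP to ωB97M-V/def2-TZVP this step's barrier goes from 78.2 kcal/mol to 82.8 kcal/mol: by +4.6 kcal/mol. Of its class 106 steps are computed alike: for them that move has a median of +2.6 kcal/mol, and eight of ten lie between +1.9 kcal/mol and +5.4 kcal/mol: this step lies inside that span. A median move of +2.6 kcal/mol is less than the scatter around it: the allowance counts for more than the median; for a next step of this class computed alike, add the class's median to its barrier at B3LYP-D3(BJ)/def2-SVP and allow 2.8 kcal/mol either way for the barrier at ωB97M-V/def2-TZVP: it held in eight of ten or more of these steps. Taken as it is, this step's barrier at B3LYP-D3(BJ)/def2-SVP misses the one at ωB97M-V/def2-TZVP by 4.6 kcal/mol; the sum with the median, 80.8 kcal/mol, is 2.0 kcal/mol off, within the allowance. The 106 steps counted include this step.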